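Start from the drawing, `C[Si](C)(C)[C:3](=[CH2:4])[CH2:8][O:2][S@@:6](C)=O>>C[Si](C)(C)[C:3]([CH2:4][S@:6](C)(=O)=[O:2])=[CH2:8]`: the central carbon C3 carries a trimethylsilyl group and sits between two methylene ends, C4 in the double bond and C8 joined to O2. O2 is joined to the sulfur S6, which carries a methyl group and a second oxygen. The partner reaction is `C[S@:6](=O)[O:2][CH2:8][C:3](c1cccc(C#N)c1)=[CH2:4]>>C[S@@:6](=O)([CH2:4][C:3](c1cccc(C#N)c1)=[CH2:8])=[O:2]`: same skeleton, with 3-cyanophenyl on C3.

As drawn, one bond forms and one breaks: C4-S6 forms and C8-O2 breaks. In the same step C3-C8 rises to a double bond, C4-C3 drops to a single bond and O2-S6 rises to a double bond. The reacting atoms form a ring of five atoms at the transition state. Note for later: the varied group stands on C3, which is on neither the forming nor the breaking bond, next to C4 and next to C8.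

From the structures alone, the forecaster reasoned that electron density would have to flow from the three carbons toward the departing oxygen. It expected that a group pushing density in would ease that flow and that a group pulling density out would hinder it. The forecaster judged the cyanophenyl ring a net pull on electron density. It reasoned that the ring would also conjugate with C3-C4 in the reactant and would have to twist somewhat at the transition state. The forecaster thought that the trimethylsilyl group would lend electron density to C3 and would bring no conjugation to give up. It concluded that the trimethylsilyl member would have the lower barrier. It also reasoned that the node-like central position of C3 would keep the gap between the members in check.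

Barriers are counted from the reactant at its lowest located minimum; unless something else is named they are given in electronic energy, in the gas phase, at ωB97M-V/def2-TZVP//B3LYP-D3(BJ)/def2-SVP. Concerning the order of the pair, the blind forecast that the trimethylsilyl member would have the lower barrier holds: the barrier in electronic energy above the reactant at its lowest located minimum at ωB97M-V/def2-TZVP//B3LYP-D3(BJ)/def2-SVP in the gas phase for the 3-cyanophenyl member, 35.7 kcal/mol, is higher than that for the trimethylsilyl member, 34.6 kcal/mol. The barrier in electronic energy above the reactant at its lowest located minimum at ωB97M-V/def2-TZVP//B3LYP-D3(BJ)/def2-SVP in the gas phase of the 3-cyanophenyl member lies 1.1 kcal/mol above that of the trimethylsilyl member. The blind forecast of 1.5 kcal/mol for the gap by which the trimethylsilyl member would lie below the other, both barriers taken in electronic energy above the reactant at its lowest located minimum at ωB97M-V/def2-TZVP//B3LYP-D3(BJ)/def2-SVP in the gas phase, came out 0.4 kcal/mol too large, which counts as a hit.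

Now to each transition state, one member at a time. Bond orders are Wiberg bond orders in the IAO basis, at B3LYP-D3(BJ)/def2-SVP. Setting the two drawn bonds against each other, at the transition state of the trimethylsilyl member, C4-S6 is less advanced than C8-O2. The partner gets the same question, and C8-O2 is further along than C4-S6 at the transition state of the 3-cyanophenyl member. Across the pair, the two members are about the same in the mean share of their change in bond order that the two forming and breaking bonds have made, the share of its change in bond order that C4-S6 has made, the share of its change in bond order that C8-O2 has made and the synchronicity, all at the transition state. For the place on the path, the transition state is central in both members.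

Then the end of the step: the reaction energy in electronic energy between the separate, relaxed molecules of the two sides at ωB97M-V/def2-TZVP//B3LYP-D3(BJ)/def2-SVP in the gas phase for the trimethylsilyl member, -12.7 kcal/mol, is lower than that for the 3-cyanophenyl member, -11.5 kcal/mol. One more pair of barriers, for later use: the barrier in electronic energy above the reactant at its lowest located minimum at B3LYP-D3(BJ)/def2-SVP in the gas phase for the trimethylsilyl member, 33.7 kcal/mol, is lower than that for the 3-cyanophenyl member, 35.8 kcal/mol.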